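What exactly changes in this step, atom by atom?

Let us start at the reacting atoms of `Fc1ccccc1[NH2+:3][BH3-:7].C[C:2](C(F)(F)F)=[O:9]>>Fc1ccccc1[NH:3][BH2:7].C[C@H:2](C(F)(F)F)[OH:9]`. N3 carries a benzene ring with a fluorine on the ring carbon next to the one bonded to N3, and C2 carries a methyl group and a trifluoromethyl group. The step drawn here, read from left to right, is a transfer of two hydrogens from an amine borane to a carbonyl group.

On the left, `[BH3-:7][NH2+:3]c1ccccc1F` is the amine borane: N3 bears a formal positive charge and H3, and B7 bears a formal negative charge and three hydrogens, one of them H7. Beside it, `C[C:2](=[O:9])C(F)(F)F` is a ketone, with C2 doubly bonded to O9. On the right, `[BH2:7][NH:3]c1ccccc1F` has no formal charges; N3 has one hydrogen and B7 has two. The second product, `C[C@@H](O)C(F)(F)F`, is a secondary alcohol.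

Two bonds are new on the product side. H3-O9 forms, which turns O9 into the oxygen of a hydroxyl group, and H7-C2 forms at the carbon of the former carbonyl group. Two bonds are gone: H3-N3 breaks, and B7-H7 breaks. C2-O9 drops to a single bond. C2 now bears four different groups, and the drawing gives it one definite configuration.

Energies, geometries and harmonic frequencies alike come from B3LYP-D3(BJ)/def2-SVP, gas phase; the class is one in which two molecules become two others; a reaction energy here is the product side's energy less the reactant side's, taken between the separate, relaxed molecules of the two sides; each species counts as an ideal gas at 1 atm, 298.15 K. This step's reaction energy is -32.1 kcal/mol in electronic energy and -28.7 kcal/mol in free energy: a correction of +3.4 kcal/mol. By itself the entropy term is +1.7 kcal/mol: no molecule is gained or lost, so little free motion is traded for vibration or back; beside the entropy term stands +1.7 kcal/mol of zero-point energy and thermal enthalpy. Leaving the class aside and counting all 2,071 computed steps in which two molecules become two others, none larger than 23 non-hydrogen atoms, the correction has a median of +1.9 kcal/mol, and four in five lie between +0.1 kcal/mol and +3.7 kcal/mol; without a class to go by, the estimate is the electronic reaction energy plus 1.9 kcal/mol, give or take 1.8 kcal/mol. A step run backwards has the opposite correction, though, so that estimate holds only for steps like those counted. Within the class, over 296 counted steps, the correction has its median at +2.2 kcal/mol; +1.1 kcal/mol to +2.9 kcal/mol holds four of five; the step told here stands over that range. The reaction energy in free energy of a further step of this class is estimated by its electronic reaction energy plus 2.2 kcal/mol, the margin being 1.1 kcal/mol (how far that range reaches from its median); it is the correction's spread that the margin measures: how accurate the reaction energy is at this level is another matter. This step by the coarser rule: -30.2 kcal/mol, against -28.7 kcal/mol from the calculation, a gap of 1.5 kcal/mol, inside that rule's margin of 1.8 kcal/mol. With the class's median instead, -32.1 kcal/mol plus 2.2 kcal/mol makes -29.9 kcal/mol, 1.2 kcal/mol away from the computed -28.7 kcal/mol, outside the class's margin of 1.1 kcal/mol; the nearer estimate is the class's.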